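Notes to self, one step: `N[C:5](=O)[C:3](=O)C/[CH:9]=[CH:2]\N>>N[C:5](=O)[CH:2](N)[CH:9]1C[C:3]1=O`.

On first sight the forecaster pictured C5 shifting like an acyl group from the ketone carbon C3 across to the enamine carbon C2. C3 should close onto C9 in the same transition state.

Reading the drawing for myself: C5 is the amide carbon and is bonded to C3, the ketone carbon. A methylene joins C3 to C9, C9 and C2 share the double bond, and C2 carries the second nitrogen. In the product C5 is bonded to C2, and C3, C9 and the methylene make a three-membered ring with the ketone oxygen still on C3. Two bonds form, C5-C2 and C3-C9; C5-C3 breaks, and C2-C9 drops to a single bond.

Back to the forecast. The forecaster pictured C5 bridging C3 and C2 in a tight three-center arrangement. Both contacts should be stretched beyond a normal single bond and still stay well short of a nonbonded contact. The forming bond C5-C2 should be the longer of the two.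

The forecaster reasoned that the step must pay for the new three-membered ring. The enamine conjugation would be spent as well. The planar dicarbonyl framework should distort on top of that. The forecaster expected no strong new stabilization in return and no help from a catalyst or from charge separation. All of that should go into the barrier. The forecaster argued that so costly a step should reach a late transition state, with the new ring largely formed.

Now the calculation. Energies are given in electronic energy at ωB97M-V/def2-TZVP//B3LYP-D3(BJ)/def2-SVP in the gas phase, unless something else is named, and a barrier is counted from the minimum at the reactant end of the path. On the course of the path, the path runs in one stage. Between the two minima the calculation has a 27.8 kcal/mol reaction energy in electronic energy between the minima at the two ends of the path at ωB97M-V/def2-TZVP//B3LYP-D3(BJ)/def2-SVP in the gas phase. Next, the climb. With the saddle point and the minima on both sides kept as optimised at B3LYP-D3(BJ)/def2-SVP, the barrier in electronic energy above the minimum at the reactant end of the path in the gas phase comes to 79.7 kcal/mol at B3LYP-D3(BJ)/def2-SVP, 79.8 kcal/mol at M06-2X/def2-TZVP and 81.6 kcal/mol at ωB97M-V/def2-TZVP. The blind forecast of 50.0 kcal/mol for the barrier in electronic energy above the minimum at the reactant end of the path at ωB97M-V/def2-TZVP//B3LYP-D3(BJ)/def2-SVP in the gas phase lies 31.6 kcal/mol under the calculated value.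

Then the geometry. The path opens with C5-C3 at 1.55 Å at the reactant end of the path, and the saddle point has C5-C3 at 2.12 Å at the transition state. The forecast of 1.95 Å for C5-C3 is 0.17 Å shorter than the calculated value. Moving to the carbon that receives C5, the path ends with C5-C2 at 1.55 Å at the product end of the path, and the saddle point has C5-C2 at 2.29 Å at the transition state. The forecast of 2.05 Å for C5-C2 is 0.24 Å shorter than the calculated value. The ring side of the optimised saddle point shows C3-C9 at 1.51 Å, and the path ends with C3-C9 at 1.47 Å at the product end of the path.

For what comes next, charges are IAO charges and bond orders are Wiberg bond orders in the IAO basis, at B3LYP-D3(BJ)/def2-SVP. The path opens with a charge of 0.38 e on C5 at the reactant end of the path, and the saddle point has a charge of 0.27 e on C5 at the transition state. For the ketone carbon the pair is a charge of 0.34 e on C3 at the reactant end of the path and a charge of 0.32 e on C3 at the transition state.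

Bond by bond, the saddle point carries C3-C9 with a bond order of 0.83, C5-C3 with a bond order of 0.32 and C5-C2 with a bond order of 0.27. Beside them stands C2-C9 with a bond order of 1.05. Comparing the bonds, C3-C9 is further along than C5-C3 at the transition state, and at the transition state, C5-C2 is less advanced than C3-C9. C3-C9 has made 86% of its change in bond order at the transition state, and C5-C3 has made 64% of its change in bond order. C5-C2 has made 29% of its change in bond order. The three forming and breaking bonds have made 60% of their change in bond order on average. The blind forecast that the transition state would be late does not hold: the saddle point is central.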